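The bonds to be made can be read from the drawing `CC(=O)[C:8]#[N+:7][S-:2].CC[C:3](C1CC1)=[O:1]>>CC[C@@:3]1(C2CC2)[C:8](C(C)=O)=[N:7][S:2][O:1]1`: C8-C3 and S2-O1 are the new bonds. No bonded pair of atoms comes apart, and C3-O1 drops to a single bond. As drawn, from left to right, this step is a 1,3-dipolar cycloaddition of a nitrile sulfide to a carbonyl group. This way round is one of two ways in which these two partners could add; calculation alone does not settle which way such partners take in an experiment. The left side holds two molecules. The nitrile sulfide `CC(=O)[C:8]#[N+:7][S-:2]` is a three-atom chain of C8, N7 and S2: C8 is triply bonded to N7, N7 bears the formal positive charge, and the terminal S2 bears the formal negative charge. An acetyl group stands on C8. The ketone `CC[C:3](=[O:1])C1CC1` has its carbonyl carbon C3 double-bonded to O1, and C3 bears an ethyl group and a cyclopropyl group. The right side holds one neutral molecule, `CC[C@:3]1(C2CC2)[O:1][S:2][N:7]=[C:8]1C(C)=O`, with a five-membered ring. In that ring, C3 is bonded to C8 and to O1, O1 to S2, S2 to N7, and N7 to C8 by a double bond. The formal charges on N7 and S2 are absent from the product. C3 now carries four different groups and is drawn with one defined configuration. Electronic energies in the gas phase are used throughout; the geometries come from B3LYP-D3(BJ)/def2-SVP and stay the same at both levels; a reaction energy is the difference between the separate, relaxed molecules of the two sides. This step's reaction energy reads -16.4 kcal/mol at B3LYP-D3(BJ)/def2-SVP and -28.1 kcal/mol at ωB97M-V/def2-TZVP; that is a shift of -11.7 kcal/mol. In this class, with 63 steps counted, shifts run from -10.0 kcal/mol to -6.9 kcal/mol in eight cases of ten, with a median of -8.3 kcal/mol; this step, not one of those counted, lies under that span. For a further step in this class, the estimate of the reaction energy at ωB97M-V/def2-TZVP is the value at B3LYP-D3(BJ)/def2-SVP less 8.3 kcal/mol, usually to within 1.7 kcal/mol (how far the span above reaches from its median); the margin tells how well the one level can stand in for the other in this class, not how accurate either is. This step by the rule: -16.4 kcal/mol less 8.3 kcal/mol comes to -24.7 kcal/mol; the value computed at ωB97M-V/def2-TZVP is -28.1 kcal/mol, a gap of 3.4 kcal/mol, outside the margin.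

How often such an estimate holds was counted on some computed cases of the class; for further cases it may hold less often.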